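Start with the ring in `C[C@H:2]1[CH:6]=[C:9](c2ccncc2)[CH2:4][S:8]1(=O)=O` and what hangs on it. C2 carries a methyl group and one hydrogen, and it is the one stereocentre in the molecule. C4 is a plain methylene with no group on it. Both of these carbons are bonded to S8, which also holds two oxygens, each doubly bonded as drawn. The sulfur therefore has a substituted carbon on one side and an unsubstituted carbon on the other. The ring has five members, four carbons and one sulfur. Going round it, the atoms run C2, C6, C9, C4, S8. C6 and C9 are the two carbons of the ring double bond. C6 bears one hydrogen and stands next to C2. C9 bears a pyridine ring, attached through the ring carbon across from the nitrogen, and stands next to C4. The atoms of the pyridine ring keep all their bonds as drawn.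

The whole change is written as `C[C@H:2]1[CH:6]=[C:9](c2ccncc2)[CH2:4][S:8]1(=O)=O>>C/[CH:2]=[CH:6]/[C:9](c1ccncc1)=[CH2:4].O=[S:8]=O`. S8 leaves the ring with its two oxygens: C2-S8 breaks and C4-S8 breaks, and the sulfur goes off as sulfur dioxide, `O=S=O`. Left behind is an open chain of four carbons, C2, C6, C9, C4. Within this chain, C2-C6 rises to a double bond, C9-C4 rises to a double bond, and C6-C9 drops to a single bond. The carbon skeleton stays as it was, with no bond joining two carbons that were apart.

The product is the diene `[CH2:4]=[C:9](/[CH:6]=[CH:2]/C)c1ccncc1`. The methyl group stays on C2, which is now a double-bond carbon, and the stereocentre at C2 is gone. The double bond at the methyl end of the diene is drawn in the (E) form. C4 becomes a methylene end with two hydrogens. C9 keeps the pyridine ring and is an inner carbon of the diene, joined to C6 by a single bond.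

For this reaction's class there is a card, counted over 36 reactions that we computed ourselves; as drawn, each is a cheletropic loss of sulfur dioxide from a 3-sulfolene to a diene, and each has a path that joins its two ends; all of them are computed here along the path that forms the new stereogenic double bond in the (E) form, start from a 3-sulfolene with groups at position 2 or 5 and at position 3 or 4, and vary in the group on a double-bond carbon of 3-sulfolene, with a fixed methyl group on the saturated ring carbon on the far side of the double bond. At ωB97M-V/def2-TZVP//B3LYP-D3(BJ)/def2-SVP in the gas phase, all energies are electronic; a barrier counts from the minimum at the reactant end of the path. From 31.3 kcal/mol to 33.3 kcal/mol run the middle eight tenths of the card's barriers; the median of all is 32.4 kcal/mol. Tried on its own members, each left out in turn, the median of the others misses the calculated barrier by 0.7 kcal/mol on the mean; 97% of these estimates lie within two kcal/mol. Left out in its turn, this reaction is given 32.4 kcal/mol. Its calculated barrier is 32.5 kcal/mol. This barrier lies inside the span in which eight of ten of the card's barriers lie. At 0.1 kcal/mol too low, the estimate's miss is smaller than the card's mean error of 0.7 kcal/mol. At the saddle point, C2-S8 measures 2.42 Å to 2.48 Å in eight of ten of the card's reactions, 2.46 Å by the card's estimate and 2.45 Å in the calculation; C4-S8 measures 2.10 Å to 2.20 Å in eight of ten of the card's reactions, 2.14 Å by the card's estimate and 2.15 Å in the calculation. The saddle point is central, judged by how far the bond changes have come.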